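Note to self for later: start at the reactant end of the path, with every bond as drawn on the left of `[Cl-:2].C[CH2:8][N+:1](C)(C)C>>C[CH2:8][Cl:2].C[N:1](C)C`. The step drawn here, read from left to right, is a bimolecular nucleophilic substitution at an onium salt by an anion.

Read the left side atom by atom. Cl2 is a lone chloride anion, bonded to nothing. N1 is a quaternary nitrogen, cationic, with four carbons on it: three methyl groups and the ethyl group, attached through its methylene carbon C8. The methyl carbon of that ethyl group is bonded to C8 and takes no part in the bonds that change. Now the right side. Cl2 is bonded to C8 in chloroethane, a neutral molecule, and N1 has kept its three methyl groups in trimethylamine, also neutral. So the cation and the anion on the left become two neutral molecules on the right. Count the carbons on N1: four on the left, three on the right. Count the neighbours of C8: N1 gives way to Cl2, while its methyl carbon and its two hydrogens stay. Two bonds differ between the sides: Cl2-C8 forms and C8-N1 breaks. C8 is the one atom that both changing bonds share. It is the atom to keep an eye on.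

The drawing alone leaves open where the transition state lies on the path, how high it stands, and how the two ends of the path compare in energy.

Ground rules for these notes. Unless something else is named, barriers are counted from the complex of the two partners and given in electronic energy, in a conductor-like polarizable continuum model of acetonitrile, at B3LYP-D3(BJ)/ma-def2-SVP (with p functions on hydrogen); the geometries were optimised in that medium too. Also, the bond orders are of Wiberg's kind, in the IAO basis. The path runs in one stage.

For C8 and its neighbours Cl2 and N1, once 25% of the stretch of the path in which the bonds change lies behind, the electronic energy at B3LYP-D3(BJ)/ma-def2-SVP (with p functions on hydrogen) in a conductor-like polarizable continuum model of acetonitrile has come to 27.9 kcal/mol above the complex of the two partners; Cl2-C8 measures 2.65 Å (bond order 0.13), C8-N1 measures 1.93 Å (0.66).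

Where does the transition state lie? 62% of the stretch of the path in which the bonds change lies before the transition state. How far have the two bonds gone there, counted in bond order? The two forming and breaking bonds have made 62% of their change in bond order at the transition state, on average: by that measure (under 40% early, over 60% late) it is late; where it lies on the way, in per cent of the stretch, is another measure.

How high does that saddle point stand? The calculation gives a barrier that comes to 38.6 kcal/mol above the complex of the two partners, in electronic energy at B3LYP-D3(BJ)/ma-def2-SVP (with p functions on hydrogen) in a conductor-like polarizable continuum model of acetonitrile. Beside it stands a barrier that comes to 40.4 kcal/mol above the complex of the two partners, in electronic energy at ωB97M-V/def2-TZVP//B3LYP-D3(BJ)/ma-def2-SVP (with p functions on hydrogen) in a conductor-like polarizable continuum model of acetonitrile.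

And what do Cl2-C8 and C8-N1 look like on the way down from the transition state? Once 77% of the stretch of the path in which the bonds change lies behind, the electronic energy at B3LYP-D3(BJ)/ma-def2-SVP (with p functions on hydrogen) in a conductor-like polarizable continuum model of acetonitrile has come to 36.8 kcal/mol above the complex of the two partners; Cl2-C8 measures 2.14 Å (bond order 0.68), C8-N1 measures 2.48 Å (0.14).

From the point at 77% of that stretch the energy has 8.1 kcal/mol yet to fall to the minimum at the product end of the path. The step comes with a 28.7 kcal/mol reaction energy between the minima at the two ends of the path, in electronic energy at B3LYP-D3(BJ)/ma-def2-SVP (with p functions on hydrogen) in a conductor-like polarizable continuum model of acetonitrile.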